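At the reactant end of the path stands a four-membered ring, `CCC[C@H:7]1[CH2:5][C:2](C(F)(F)F)=[N:3]1`. Going round the ring one meets C2, N3, C7 and C5. C2 and N3 share a double bond, and C2 also carries the trifluoromethyl group. C5 is a methylene carbon bonded to C2 and to C7. C7 is a stereocentre: it holds a propyl chain and one hydrogen, and its single bonds to N3 and C5 close the ring. The reaction as drawn is `CCC[C@H:7]1[CH2:5][C:2](C(F)(F)F)=[N:3]1>>CCC/[CH:7]=[N:3]/[C:2](C(F)(F)F)=[CH2:5]`. As drawn, from left to right, this step is a four-electron ring opening of a 1-azetine.

One bond breaks in the drawing, C5-C7, and the ring is gone on the right of the arrow, where the open chain `[CH2:5]=[C:2](/[N:3]=[CH:7]/CCC)C(F)(F)F` stands. No atom joins or leaves, and the two species are isomers. C5-C2 rises to a double bond. N3-C7 also rises to a double bond, and C2-N3 drops to a single bond. N3 stays bonded to C2 and to C7, the trifluoromethyl group stays on C2, and the propyl chain stays on C7. On the right of the arrow, C5 is a methylene end with its two hydrogens, and C7 holds one hydrogen and has three neighbours.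

Two conventions apply from here on. Barriers are counted from the minimum at the reactant end of the path; unless something else is named they are given in electronic energy, in the gas phase, at B3LYP-D3(BJ)/def2-SVP. The bond orders are of Wiberg's kind, in the IAO basis and the charges are IAO charges.

The bond to look at on the climb is C5-C7. At 24% of the stretch of the path in which the bonds change the electronic energy at B3LYP-D3(BJ)/def2-SVP in the gas phase is 29.3 kcal/mol above the minimum at the reactant end of the path, with C5-C7 at 2.01 Å (bond order 0.74). Where does the transition state lie? The transition state comes at 34% of the stretch of the path in which the bonds change. How high does it stand? The calculation finds a barrier of 31.5 kcal/mol in electronic energy above the minimum at the reactant end of the path at B3LYP-D3(BJ)/def2-SVP in the gas phase. Right beside it stands a barrier of 34.0 kcal/mol in electronic energy above the minimum at the reactant end of the path at ωB97M-V/def2-TZVP//B3LYP-D3(BJ)/def2-SVP in the gas phase. How far has the bond change come at the transition state? Judged by how far the bond change has come at the transition state, 43% (under 40% early, over 60% late), the transition state is central; the per cent of the stretch says where it lies on the way, which is another measure. The path has a single stage. At what place does C5-C7 reach the middle of its change? C5-C7 reaches half of its change at 37% of the stretch of the path in which the bonds change.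

C5 and C7 are again the atoms to look at, now on the product side of the saddle point. At 99% of the stretch of the path in which the bonds change the electronic energy at B3LYP-D3(BJ)/def2-SVP in the gas phase is 6.7 kcal/mol above the minimum at the reactant end of the path, with C5-C7 at 2.63 Å (bond order 0.11). At 99% of that stretch the path is not yet at its end: the energy there lies 16.9 kcal/mol above the minimum at the product end of the path. For the step as a whole the calculation gives a -10.2 kcal/mol reaction energy in electronic energy between the minima at the two ends of the path at B3LYP-D3(BJ)/def2-SVP in the gas phase.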